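Read from left to right in `[CH3:9][OH:8].COC(OC)/[CH:6]=[N:7]/C>>[CH2:9]=[O:8].COC(OC)[CH2:6][NH:7]C`, the reacting carbon C9 of methanol bears three hydrogens and the hydroxyl oxygen O8, which carries H8, while the imine carbon C6 bears one hydrogen and a neighbouring carbon with two methoxy groups, and the imine nitrogen N7 bears a methyl group. As drawn, from left to right, this step is an uncatalysed transfer of two hydrogens from an alcohol to an imine. The right side holds formaldehyde, with two hydrogens on C9 and none on O8, and an amine, in which C6 is a methylene carbon and N7 bears one hydrogen beside its methyl group. H9 passes from C9 to C6: H9-C9 is gone and H9-C6 is new on the product side. H8 passes from O8 to N7: O8-H8 is gone and H8-N7 is new. C9-O8 rises to a double bond, and C6-N7 drops to a single bond. The two atoms that give up a hydrogen, C9 and O8, are bonded to each other, and the two that take one up, C6 and N7, are bonded to each other as well. Reaction energies are differences between the separate, relaxed molecules of the two sides; one set of geometries, optimised at B3LYP-D3(BJ)/def2-SVP, serves both levels; the comparison is of electronic energies in the gas phase. The reaction energy of this step is -3.6 kcal/mol at B3LYP-D3(BJ)/def2-SVP, -1.7 kcal/mol at ωB97M-V/def2-TZVP; that is a shift of +1.9 kcal/mol. Over 168 counted steps of this class, shifts run from +0.2 kcal/mol to +2.8 kcal/mol in eight cases of ten, with a median of +1.7 kcal/mol; this step, one of those counted, lies inside that span. As to a further step of the class, add 1.7 kcal/mol to the value at B3LYP-D3(BJ)/def2-SVP, and the result estimates its reaction energy at ωB97M-V/def2-TZVP, allowing 1.5 kcal/mol, that span's farthest reach from its median; the margin is on the shift between the two levels alone, not on how accurate either level is. On this step: -3.6 kcal/mol plus 1.7 kcal/mol gives -1.9 kcal/mol; at ωB97M-V/def2-TZVP the calculation gives -1.7 kcal/mol; the difference, 0.2 kcal/mol, is inside the margin.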